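Start with what you can read off the drawing: `Fc1c(F)c(F)c([N+:5]([CH-:1][CH:9]=[CH2:7])=[CH2:3])c(F)c1F>>Fc1c(F)c(F)c([N:5]2[CH:1]=[CH:9][CH2:7][CH2:3]2)c(F)c1F`. Look at N5. It carries the formal positive charge and three groups: an aryl ring with five fluorine atoms, the methylene end C3, joined to it by a double bond, and C1, which carries the formal negative charge. C1 is bonded to the vinyl group made up of C9 and C7. Now look at the two carbons that have to meet. What sits on them? On C3 you find two hydrogens and N5, and on C7 two hydrogens and C9. The fluorinated ring stands on N5, next to C3.

What has to change? C3-C7 forms. N5-C3 drops to a single bond, C9-C7 drops to a single bond, and C1-C9 rises to a double bond. The product has a five-membered ring containing nitrogen, with the aryl ring still on N5.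

The step drawn here, read from left to right, is a 1,5-electrocyclisation of a C-vinyl azomethine ylide.

Before we go on, one convention for you: charges are IAO charges and bond orders are Wiberg bond orders in the IAO basis, at B3LYP-D3(BJ)/def2-SVP.

So, what do you want to know? How far apart are C3 and C7 at the saddle point, and how far has each bond moved by then? How high is the crossing, and where does the step end?

Take the distance. The optimised structure has a C3-C7 distance of 2.52 Å at the transition state. How does that compare with the finished bond? The path ends at a C3-C7 distance of 1.55 Å at the product end of the path. In terms of bond order, C3-C7 stands at 30% of its change in bond order at the transition state.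

And the neighbouring bonds? The same structure holds N5-C3 with a bond order of 1.25, C1-C9 with a bond order of 1.49 and C9-C7 with a bond order of 1.47.

Where does that put the crossing on the way from reactant to product? The saddle point is early. Does the path pause anywhere? The path runs in one stage.

Now you can turn to the energies. Here the level is ωB97M-V/def2-TZVP//B3LYP-D3(BJ)/def2-SVP in the gas phase and the energies are given in electronic energy, unless something else is named; a barrier is counted from the reactant at its lowest located minimum.

How high is the crossing? The calculation gives a barrier of 8.0 kcal/mol in electronic energy above the reactant at its lowest located minimum at ωB97M-V/def2-TZVP//B3LYP-D3(BJ)/def2-SVP in the gas phase.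

And where does the step end? The computed step closes with a reaction energy of -50.3 kcal/mol in electronic energy between the separate, relaxed molecules of the two sides at ωB97M-V/def2-TZVP//B3LYP-D3(BJ)/def2-SVP in the gas phase.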